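In `FC(F)(F)[C:3](=[CH2:7])/[CH:9]=[CH:4]/CCC/[CH:2]=[CH:5]/F>>FC(F)(F)[C:3]1=[CH:9][C@H:4]2CCC[C@@H:2]2[C@@H:5](F)[CH2:7]1`, a trifluoromethyl group sits on C3, between the methylene end C7 and C9, and a single fluorine sits on C5. A chain of three methylene groups links C4 to C2, and C2 and C5 share the other double bond. The diene therefore runs C7, C3, C9, C4, and the dienophile is the pair C2 and C5. C7-C5 and C4-C2 form, which closes a six-membered ring fused to a five-membered ring through C4 and C2. C3-C9 rises to a double bond, and C7-C3, C9-C4 and C5-C2 each drop to a single bond. The step drawn here, read from left to right, is an intramolecular Diels-Alder reaction. At the saddle point the ring fusion is trans.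

The trifluoromethyl group was thought to lower the electron density of the diene. The forecaster reasoned that this would make the diene a poor partner for a dienophile without a carbonyl or similar group. The forecaster judged the single fluorine on C5 a weak perturbation. The forecaster concluded that the electronic part of the barrier should sit near that of an unactivated parent. The three-carbon tether was thought to pay some conformational penalty to reach the trans fused geometry. The fluorine on C5 should add a little further cost in the transition state. Two pi bonds turning into two sigma bonds should make the reaction strongly downhill. The forecaster reasoned that the fused five-membered ring and the trans junction would take some of that back. The forecaster reasoned that the trifluoromethyl group would neither gain nor lose much on its doubly bonded carbon C3.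

The setting, unless another is named: electronic energy, ωB97M-V/def2-TZVP//B3LYP-D3(BJ)/def2-SVP, the gas phase, with a barrier measured from the reactant at its lowest located minimum. The climb to the saddle point comes out as a barrier that comes to 29.4 kcal/mol in electronic energy above the reactant at its lowest located minimum at ωB97M-V/def2-TZVP//B3LYP-D3(BJ)/def2-SVP in the gas phase. The blind forecast of 28.0 kcal/mol for the barrier in electronic energy above the reactant at its lowest located minimum at ωB97M-V/def2-TZVP//B3LYP-D3(BJ)/def2-SVP in the gas phase turned out 1.4 kcal/mol too low, which counts as a hit. A second starting point lies at the path's own end, where the calculation has a barrier that comes to 26.8 kcal/mol in electronic energy above the minimum at the reactant end of the path at ωB97M-V/def2-TZVP//B3LYP-D3(BJ)/def2-SVP in the gas phase.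

The level of theory is the other thing that moves the number. One set of structures, the saddle point and the minima on both sides as optimised at B3LYP-D3(BJ)/def2-SVP, gives a barrier in electronic energy above the reactant at its lowest located minimum in the gas phase of 24.8 kcal/mol at B3LYP-D3(BJ)/def2-SVP, 25.0 kcal/mol at B3LYP-D3(BJ)/6-31G(d), 28.3 kcal/mol at M06-2X/6-311+G(d,p), 30.1 kcal/mol at ωB97X-D/6-311+G(d,p) and 29.4 kcal/mol at ωB97M-V/def2-TZVP. Three of these values can be set against the value at the level of the geometry. For the first, set against B3LYP-D3(BJ)/def2-SVP, B3LYP-D3(BJ)/6-31G(d)//B3LYP-D3(BJ)/def2-SVP moves the barrier, counted from the reactant at its lowest located minimum, by 0.2 kcal/mol: the two values count as about the same; both barriers are in electronic energy in the gas phase. Next, set against B3LYP-D3(BJ)/def2-SVP, M06-2X/6-311+G(d,p)//B3LYP-D3(BJ)/def2-SVP raises the barrier, counted from the reactant at its lowest located minimum, by 3.5 kcal/mol; both barriers are in electronic energy in the gas phase. Last, set against B3LYP-D3(BJ)/def2-SVP, ωB97X-D/6-311+G(d,p)//B3LYP-D3(BJ)/def2-SVP raises the barrier, counted from the reactant at its lowest located minimum, by 5.3 kcal/mol; both barriers are in electronic energy in the gas phase.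

The step leads to `F[C@H]1CC(C(F)(F)F)=C[C@H]2CCC[C@H]12`. The calculation yields a reaction energy of -40.8 kcal/mol in electronic energy between the reactant and the product, each at its lowest located minimum at ωB97M-V/def2-TZVP//B3LYP-D3(BJ)/def2-SVP in the gas phase. On the energy of the whole step, the blind forecast of -36.0 kcal/mol for the reaction energy in electronic energy between the reactant and the product, each at its lowest located minimum at ωB97M-V/def2-TZVP//B3LYP-D3(BJ)/def2-SVP in the gas phase turned out 4.8 kcal/mol too high. The path shows a reaction energy of -43.3 kcal/mol in electronic energy between the minima at the two ends of the path at ωB97M-V/def2-TZVP//B3LYP-D3(BJ)/def2-SVP in the gas phase. The path also has a reaction energy of -40.0 kcal/mol in electronic energy between the minima at the two ends of the path at B3LYP-D3(BJ)/def2-SVP in the gas phase.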